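Bonds to make and break, going by `F/[CH:9]=[CH:8]/[CH:6]=[CH2:7].O=C1C=CC(=O)[CH:4]=[C:2]1Br>>O=C1C=CC(=O)[C@@H:4]2[CH2:7][CH:6]=[CH:8][C@H:9](F)[C@:2]12Br`: C7-C4 and C9-C2 form, and no drawn link between two atoms is lost outright. As drawn, from left to right, this step is a Diels-Alder reaction. The diene is `[CH2:7]=[CH:6]/[CH:8]=[CH:9]/F`, an open chain of four carbons, C7, C6, C8 and C9, with double bonds at C7-C6 and C8-C9. C7 is the methylene end; C9, at the other end, carries one hydrogen and the fluorine. The dienophile is `O=C1C=CC(=O)[C:2](Br)=[CH:4]1`, a six-membered ring with two carbonyl groups across the ring from each other, and its reacting double bond is C4-C2. C2 carries the bromine, C4 carries a hydrogen, and each of the two is bonded to one carbonyl carbon. The product is `O=C1C=CC(=O)[C@@:2]2(Br)[C@@H:9](F)[CH:8]=[CH:6][CH2:7][C@@H:4]12`, two six-membered rings sharing C4-C2, the new ring being C4, C7, C6, C8, C9 and C2. C7-C6, C8-C9 and C4-C2 each drop to a single bond, and C6-C8 rises to a double bond. In the product C2 is bonded to the bromine, a carbonyl carbon, C4 and C9, with no hydrogen on it, and C4, C2 and C9 are drawn as stereocentres.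

By reaction energy is meant the difference between the separate, relaxed molecules of the two sides; one set of geometries, optimised at B3LYP-D3(BJ)/def2-SVP, serves both levels; the energies are electronic, in the gas phase. At M06-2X/def2-TZVP this step's reaction energy is -41.0 kcal/mol; at ωB97M-V/def2-TZVP it is -44.6 kcal/mol, a shift of -3.6 kcal/mol. Over 4,069 counted steps of this class, the same change of level shifts the reaction energy by -2.7 kcal/mol in the median, by -4.1 kcal/mol to -1.8 kcal/mol in eight of ten; this step, one of those counted, lies inside that span. For a further step in this class, take 2.7 kcal/mol off its reaction energy at M06-2X/def2-TZVP to estimate the one at ωB97M-V/def2-TZVP, usually to within 1.4 kcal/mol, that span's farthest reach from its median; what the margin covers is the shift's spread among the counted steps, not the error of either level. For this step the rule yields -41.0 kcal/mol less 2.7 kcal/mol, that is -43.7 kcal/mol, where ωB97M-V/def2-TZVP gives -44.6 kcal/mol; the difference, 0.9 kcal/mol, is inside the margin.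

How often such an estimate holds was counted on some computed cases of the class; for further cases it may hold less often.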